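Start with what the forecaster could see, and what stayed hidden. Visible were the two drawn molecules, the product, and the bonds that change; hidden was every number of the calculation. You have the same drawings before you: `[H]/N=[C:4](/C)[NH2:9].N/[CH:7]=[CH:5]\N>>[H]/N=[C:4](/C)[C@H:7](N)[CH:5](N)[NH2:9]`. To fix the names, partner A is `[H]/N=[C:4](/C)[NH2:9]`, which bears C4 and N9, and partner B is `N/[CH:7]=[CH:5]\N`, which bears C5 and C7. Read the drawings: C4-C7 forms, N9-C5 forms, and C4-N9 breaks. The amino group of N9 leaves C4 and ends up on C5, while C4 is joined to C7. The four labelled atoms C4, N9, C5 and C7 close a ring of four atoms at the transition state.

What did the forecaster make of that? The forecaster reasoned that a transfer through four centres should be costly, since the changing bonds could not all be aligned at once. It reasoned that the two amino groups of the alkene would push electron density onto C7, and that C4 would be the electrophilic site next to the imine nitrogen. The forecaster expected this help to be only partial, because the amino group on C4 was thought to be a poor leaving group. From there it guessed a barrier for the gas phase. For the geometry the forecaster expected a partly made carbon-carbon contact and a stretched bond from C4 to the departing nitrogen. The forecaster judged that making and breaking would both be in progress with neither dominant, and so it guessed a central transition state.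

Now to the calculation, geometry to begin with. What does the new carbon-carbon contact look like at the saddle point? The optimised structure has C4-C7 at 1.64 Å at the transition state, against C4-C7 at 1.53 Å at the product end of the path. On this distance, the blind forecast of 2.05 Å for C4-C7 at the transition state is 0.41 Å longer than the calculated value. And the bond that has to go? It starts as C4-N9 at 1.38 Å at the reactant end of the path and the saddle point shows C4-N9 at 1.62 Å at the transition state. The forecast of 1.85 Å for C4-N9 is 0.23 Å longer than the calculated value. The remaining contact of the ring can be set beside it: N9-C5 at the transition state, 2.05 Å, is longer than C4-N9, 1.62 Å.

How far has each bond come? One convention is needed here: by bond order is meant the Wiberg bond order in the IAO basis, by charge the IAO charge, at B3LYP-D3(BJ)/def2-SVP. Bond by bond, C4-C7 stands at 83% of its change in bond order at the transition state, and N9-C5 stands at 40% of its change in bond order. For the breaking bond, C4-N9 stands at 38% of its change in bond order. Making, chiefly of C4-C7, thus runs ahead of breaking, whereas the forecaster had guessed that neither would dominate. In the calculation, the three forming and breaking bonds have made 54% of their change in bond order on average. As for the place of the saddle point on the path, the blind forecast that the transition state would be central holds: this is a central transition state.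

That leaves the height of the climb. A word on conventions before any energy: the level is ωB97M-V/def2-TZVP//B3LYP-D3(BJ)/def2-SVP in the gas phase and the energies are given in electronic energy, unless something else is named; a barrier is counted from the complex of the two partners. A second functional on the same geometries yields a barrier in electronic energy above the complex of the two partners at M06-2X/def2-TZVP//B3LYP-D3(BJ)/def2-SVP in the gas phase that comes to 61.1 kcal/mol. The reference calculation arrives at a barrier in electronic energy above the complex of the two partners at ωB97M-V/def2-TZVP//B3LYP-D3(BJ)/def2-SVP in the gas phase that comes to 59.7 kcal/mol. Here the blind forecast of 48.0 kcal/mol for the barrier in electronic energy above the complex of the two partners at ωB97M-V/def2-TZVP//B3LYP-D3(BJ)/def2-SVP in the gas phase lies 11.7 kcal/mol under the calculated value.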